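`CC(=O)[CH:4]=[N+:6]=[N-:8].CC/[CH:5]=[CH:7]/C=O`

Two bonds have to be made: C4-C7 forms and N8-C5 forms. Nothing is broken outright as drawn. What has to be known at the start is who carries these atoms. The one partner is `CC(=O)[CH:4]=[N+:6]=[N-:8]`, an acetyl group on C4, then N6, then the terminal N8. The other is `CC/[CH:5]=[CH:7]/C=O`, where C5 bears the ethyl group and C7 bears the aldehyde group. Joining C4 to C7 and N8 to C5 gives `CC[C@H:5]1[N:8]=[N:6][C@@H:4](C(C)=O)[C@@H:7]1C=O`, a ring of five atoms in which C4, N6, N8, C5 and C7 all take part. C7-C5 drops to a single bond and C4-N6 drops to a single bond, as the drawings show. The reacting atoms form a ring of five atoms at the transition state too.

That is all the drawings tell. Several things remain open. How high is the barrier? Where on the path does the transition state lie? How far has each of the two new bonds come at a given point? Does the path hold an intermediate?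

Before any number can be trusted, its meaning has to be fixed. On the bonds: by bond order is meant the Wiberg bond order in the IAO basis, by charge the IAO charge. On the energies: the level is B3LYP-D3(BJ)/def2-SVP in the gas phase and the energies are given in electronic energy, unless something else is named; a barrier is counted from the complex of the two partners.

Now walk from the reactant end. The thing to look at near the start of the stretch is the pair of gaps, carbon to carbon and nitrogen to carbon, and what the energy is there. The calculation finds that at 23% of the stretch of the path in which the bonds change the electronic energy at B3LYP-D3(BJ)/def2-SVP in the gas phase is 16.9 kcal/mol above the complex of the two partners, with C4-C7 at 2.50 Å (bond order 0.11), N8-C5 at 2.28 Å (0.17).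

Next, the place of the saddle point. According to the computed path, the transition state lies at 47% of the stretch of the path in which the bonds change. A sceptic asks how that position is to be rated, and the reply is that judged by how far the bond changes have come, the transition state is early.

What about the two new bonds, each taken alone? For the carbon-carbon one, C4-C7 is half changed at 58% of the stretch of the path in which the bonds change. For the nitrogen-carbon one, N8-C5 is half changed at 50% of that stretch.

Beyond the saddle point the same two gaps are to be read again, with their bond orders and the energy beside them. In the calculation, at 75% of the stretch of the path in which the bonds change the electronic energy at B3LYP-D3(BJ)/def2-SVP in the gas phase is 10.5 kcal/mol above the complex of the two partners, with C4-C7 at 1.90 Å (bond order 0.71), N8-C5 at 1.74 Å (0.79).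

Is there a resting place anywhere between the two ends? On this the computed profile is plain: the path runs in one stage.

The question of height remains. The top of this path corresponds to a barrier of 22.4 kcal/mol in electronic energy above the complex of the two partners at B3LYP-D3(BJ)/def2-SVP in the gas phase. One method alone is thin ground for a barrier, and a second energy on the same geometries yields a barrier of 24.4 kcal/mol in electronic energy above the complex of the two partners at ωB97M-V/def2-TZVP//B3LYP-D3(BJ)/def2-SVP in the gas phase.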